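`O=c1o[cH:1][cH:2][cH:8][cH:6]1.C[C:3](C)=[CH:9]Cl`

The bonds to be made are C6-C3 and C1-C9: `O=c1o[cH:1][cH:2][cH:8][cH:6]1.C[C:3](C)=[CH:9]Cl>>C[C:3]1(C)[C@H:6]2C(=O)O[C@H:1]([CH:2]=[CH:8]2)[C@@H:9]1Cl`. As drawn, from left to right, this step is a Diels-Alder reaction of a 2-pyrone with an alkene. The pyrone is a six-membered ring of five carbons and one oxygen, with a carbonyl group on the ring carbon that links the ring oxygen to C6. Its reacting ends are C1, which carries the ring oxygen and one hydrogen, and C6, which carries the carbonyl carbon and one hydrogen; C2 and C8 stand between them. The alkene joins C3, which carries two methyl groups, to C9, which carries one hydrogen and the chlorine. In the drawn product C3-C9 drops to a single bond, C2-C1 and C6-C8 drop to single bonds, and C8-C2 rises to a double bond. New in the product is a six-membered carbon ring through C1, C2, C8, C6, C3 and C9, spanned between C1 and C6 by the ester bridge; C1 and C6 are now saturated bridgeheads, C3 is a quaternary carbon, and C9 is a ring carbon bearing the chlorine. Geometries from B3LYP-D3(BJ)/def2-SVP; on them electronic energies in the gas phase, barriers from the separated molecules. The barrier of this step: 18.6 kcal/mol at B3LYP-D3(BJ)/def2-SVP; 23.2 kcal/mol at B3LYP-D3(BJ)/def2-TZVP; the move, +4.6 kcal/mol. Over 180 steps of the class, computed alike, that change has a median of +4.8 kcal/mol; its middle eight tenths run from +4.0 kcal/mol to +6.1 kcal/mol: this step lies inside that span. For a next step computed alike expect the barrier at B3LYP-D3(BJ)/def2-TZVP within 1.3 kcal/mol of its barrier at B3LYP-D3(BJ)/def2-SVP plus the class's median: it held in eight of ten or more of these steps. This step's own barriers, 18.6 kcal/mol at B3LYP-D3(BJ)/def2-SVP and 23.2 kcal/mol at B3LYP-D3(BJ)/def2-TZVP, differ by 4.6 kcal/mol; adding the median gives 23.4 kcal/mol and leaves 0.2 kcal/mol: within the allowance. The 180 steps counted include this step.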